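`Fc1ccccc1[C:8]#[N+:1][S-:3].[CH2:7]=[CH2:4]>>Fc1ccccc1[C:8]1=[N:1][S:3][CH2:4][CH2:7]1`

`CCC[C:8]#[N+:1][S-:3].[CH2:7]=[CH2:4]>>CCC[C:8]1=[N:1][S:3][CH2:4][CH2:7]1`

Each of the two reactions drawn here, read from left to right, is a 1,3-dipolar cycloaddition of a nitrile sulfide to an alkene.

One thing changes between the two drawings: the group on C8. The 2-fluorophenyl member carries a benzene ring there, bonded through one ring carbon, with fluorine on the ring carbon next door. The propyl member carries an unbranched chain of three carbons, bonded through its end carbon. Everything else is shared. Each nitrile sulfide is a chain of three atoms, C8, N1 and S3, with C8-N1 drawn as a triple bond, a positive formal charge on N1 and a negative one on S3. The partner in both members is ethene, whose two carbons, C7 and C4, are joined by a double bond. Two bonds form: C8-C7 and S3-C4. No bond breaks as drawn. C7-C4 drops to a single bond, and C8-N1 is drawn double in the product. The varied group stands directly on C8, an atom that gains a bond. Each product holds a five-membered ring of one sulfur, one nitrogen and three carbons. Going round it, the atoms run C8, N1, S3, C4, C7, and the varied group stays on C8. The products carry no formal charges.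

No structure is optimised anew for either level: the geometries are those of B3LYP-D3(BJ)/def2-SVP; either member's barrier starts from the separated molecules; the barriers are given in electronic energy, in the gas phase; which barrier is the lower is said only for gaps over 1.0 kcal/mol. At B3LYP/def2-SVP, the 2-fluorophenyl member has a barrier of 11.0 kcal/mol and the propyl member one of 9.7 kcal/mol, a gap of 1.3 kcal/mol with the propyl member as the lower. For the 2-fluorophenyl member the barrier at B3LYP-D3(BJ)/def2-SVP is 4.2 kcal/mol, for the propyl member it is 4.1 kcal/mol, a gap of 0.1 kcal/mol: too close to call. Set against B3LYP/def2-SVP, B3LYP-D3(BJ)/def2-SVP moves the 2-fluorophenyl member's barrier by -6.8 kcal/mol and the propyl member's by -5.6 kcal/mol; with its sign, as the propyl member's barrier less the 2-fluorophenyl member's, the gap reads -1.3 kcal/mol and then -0.1 kcal/mol: a move of 1.2 kcal/mol. For the 522 pairs counted in this class, which 364 reactions make up, the same change of level moves a barrier by 9.3 kcal/mol in the median and a pair's gap by 0.6 kcal/mol, sizes without sign; eight of ten gaps move by 1.8 kcal/mol or less; where the gap is called at B3LYP/def2-SVP, in 317 pairs, the order holds at B3LYP-D3(BJ)/def2-SVP in 227, turns in 8 and is too close to call in 82; this pair is one of those counted. Should a further pair of this class come up, the gap at B3LYP-D3(BJ)/def2-SVP is usually found within 1.8 kcal/mol of the gap at B3LYP/def2-SVP; a barrier by itself moves by 9.3 kcal/mol in the median, at least twice as far as a gap (0.6 kcal/mol); these numbers are on the change of level alone, not on how true either level is. This pair's own move of the gap, 1.2 kcal/mol, lies within the 1.8 kcal/mol that covers eight cases of ten; the pair's order, called at B3LYP/def2-SVP, comes too close to call at B3LYP-D3(BJ)/def2-SVP.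

How often such an estimate holds was counted on some computed cases of the class; for further cases it may hold less often.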